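As drawn, each molecule carries one methoxymethyl group on an atom that will enter the ring. The azide `COC[N:6]=[N+:1]=[N-:3]` bears it on N6, the substituted nitrogen, with N1 in the middle of the chain and N3 as the terminal nitrogen. The alkyne `COC[C:5]#[CH:7]` bears it on C5, while C7 at the other end of the triple bond holds a hydrogen.

Two orientations can join these molecules into a five-membered ring. On the substituted carbon at substituted nitrogen path, `COC[N:6]=[N+:1]=[N-:3].COC[C:5]#[CH:7]>>COC[n:6]1[n:1][n:3][cH:7][c:5]1COC`, N6-C5 and N3-C7 form, giving `COCc1cnnn1COC`. On the substituted carbon at terminal nitrogen path, `COC[N:6]=[N+:1]=[N-:3].COC[C:5]#[CH:7]>>COC[n:6]1[n:1][n:3][c:5](COC)[cH:7]1`, N6-C7 and N3-C5 form, giving `COC[c:5]1[cH:7][n:6](COC)[n:1][n:3]1`. The same four atoms, N6, N3, C5 and C7, react on both paths, and the pairing alone tells the paths apart. N1 makes no new bond on either path and stays between N6 and N3 in the ring. Where N6 meets C5, the two methoxymethyl groups end up on adjacent ring atoms. Where N6 meets C7, that carbon and its hydrogen stand between the ring atoms that bear the groups.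

The forecaster reasoned that joining N6 to C5 would bring the two groups close and cost some repulsion and some freedom to orient them. It reasoned that joining N3 to C5 would keep the groups apart. It argued that N6 would carry the larger share of nucleophilic character in the azide's filled frontier orbital. It thought that C7 would accept that nitrogen best, because its hydrogen should leave it the larger orbital coefficient. Pairing N6 with C7 and N3 with C5 should therefore match a weak electronic bias as well. The forecaster expected that the substituted carbon at terminal nitrogen path would have the lower barrier.

Here the level is ωB97M-V/def2-TZVP//B3LYP-D3(BJ)/def2-SVP in the gas phase, energies are told in electronic energy and a barrier is measured from the separated molecules, save where something else is named. The blind forecast that the substituted carbon at terminal nitrogen path would have the lower barrier does not hold: the barrier in electronic energy above the separated molecules at ωB97M-V/def2-TZVP//B3LYP-D3(BJ)/def2-SVP in the gas phase on the substituted carbon at substituted nitrogen path, 17.1 kcal/mol, and that on the substituted carbon at terminal nitrogen path, 17.9 kcal/mol, are about the same.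

How far have the new bonds come at each saddle point? Bond orders are Wiberg bond orders in the IAO basis, at B3LYP-D3(BJ)/def2-SVP. For the pairing of N6 with C5, N6-C5 stands at 21% of its change in bond order at the transition state of the substituted carbon at substituted nitrogen path, and N3-C7 stands at 23% of its change in bond order. For the opposite pairing, N6-C7 stands at 23% of its change in bond order at the transition state of the substituted carbon at terminal nitrogen path, and N3-C5 stands at 21% of its change in bond order.

The gap between the two saddle points is the next question. The barrier in electronic energy above the separated molecules at ωB97M-V/def2-TZVP//B3LYP-D3(BJ)/def2-SVP in the gas phase of the substituted carbon at terminal nitrogen path and that of the substituted carbon at substituted nitrogen path lie 0.8 kcal/mol apart, which counts as about the same. The substituted carbon at substituted nitrogen path and the substituted carbon at terminal nitrogen path lie too close to name a winner.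

What can be said of the two transition states side by side? Within each path the two forming bonds can be compared. N3-C7 and N6-C5 are about equally far along at the transition state of the substituted carbon at substituted nitrogen path, and N6-C7 and N3-C5 are about equally far along at the transition state of the substituted carbon at terminal nitrogen path. As for position on the path, the transition state is early in both paths. The two paths are about the same in the mean share of their change in bond order that the two forming bonds have made and the synchronicity, all at the transition state.

Two further comparisons remain. For the products, the reaction energy in electronic energy between the separate, relaxed molecules of the two sides at ωB97M-V/def2-TZVP//B3LYP-D3(BJ)/def2-SVP in the gas phase on the substituted carbon at substituted nitrogen path, -77.0 kcal/mol, is lower than that on the substituted carbon at terminal nitrogen path, -75.8 kcal/mol. Last comes a second pair of barriers: the barrier in electronic energy above the separated molecules at B3LYP-D3(BJ)/def2-SVP in the gas phase on the substituted carbon at terminal nitrogen path, 12.2 kcal/mol, is higher than that on the substituted carbon at substituted nitrogen path, 10.4 kcal/mol.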